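Across `FC(F)(F)[C:8]1=[CH:2][C@H:7](Oc2ccccc2)[O:1]1>>FC(F)(F)[C:8](/[CH:2]=[CH:7]/Oc1ccccc1)=[O:1]`, O1-C7 breaks. O1-C8 rises to a double bond, C2-C7 rises to a double bond, and C8-C2 drops to a single bond. The step drawn here, read from left to right, is a four-electron ring opening of a 2H-oxete. The reactant is a four-membered cyclic ether: one oxygen and three carbons make up the ring, and a carbon-carbon double bond lies inside it. Read around the ring, the atoms run O1, C8, C2, C7 and back to O1. C8 carries the trifluoromethyl group and C2 carries one hydrogen. C7 is the drawn stereocentre, with four different partners: O1, C2, a hydrogen and the oxygen of a phenoxy group. This carbon therefore bears two oxygen atoms on the reactant side. No bond on the product side joins two atoms that were unbonded in the reactant. The product is an open-chain enone, a trifluoromethyl ketone in which O1 is the carbonyl oxygen and C8 the carbonyl carbon. C2 links that carbonyl carbon to C7, and C7 is the end of the chain, with its hydrogen and its phenoxy group, which makes the product a vinyl ether as well as a ketone. The stereocentre at C7 is gone in the product. The drawing instead specifies the C2-C7 double bond, across which C8 and the phenoxy oxygen stand trans. Each reaction energy is taken between the reactant and the product, each at its lowest located minimum; the comparison is of electronic energies in the gas phase; only the level of the energy changes: the geometries are those of B3LYP-D3(BJ)/def2-SVP. This step's reaction energy reads -30.5 kcal/mol at B3LYP-D3(BJ)/def2-SVP and -26.2 kcal/mol at ωB97M-V/def2-TZVP, a shift of +4.3 kcal/mol. In this class, with 319 steps counted, the same change of level shifts the reaction energy by +4.3 kcal/mol in the median, by +2.6 kcal/mol to +5.8 kcal/mol in eight of ten; this step is among those counted and lies inside that span. For a further step in this class, the class's rule gives its reaction energy at ωB97M-V/def2-TZVP as the one at B3LYP-D3(BJ)/def2-SVP plus 4.3 kcal/mol, with a margin of 1.7 kcal/mol (how far the span above reaches from its median); the margin is on the shift between the two levels alone, not on how accurate either level is. Worked on this step, -30.5 kcal/mol plus 4.3 kcal/mol makes -26.2 kcal/mol: the value at ωB97M-V/def2-TZVP, to the tenth.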